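In `COC(=O)C[N+:7](=[CH2:6])[O-:2].FC(F)C[C:3]#[CH:9]>>COC(=O)C[N:7]1[CH2:6][C:3](CC(F)F)=[CH:9][O:2]1` the bonds to be made are C6-C3 and O2-C9. No bond is drawn as broken outright: C6-N7 drops to a single bond, and C3-C9 passes from triple to double. The step drawn here, read from left to right, is a 1,3-dipolar cycloaddition of a nitrone to an alkyne.

In `[CH2:6]=[N+:7]([O-:2])CC(=O)OC`, C6 and O2 are the two ends of the three-atom unit around N7. N7 carries the positive formal charge and O2 the negative one, and N7 also bears a methylene group that leads to the methyl ester. In `[CH:9]#[C:3]CC(F)F`, C9 is the terminal alkyne carbon and C3 carries the difluoroethyl group. In `COC(=O)C[N:7]1[CH2:6][C:3](CC(F)F)=[CH:9][O:2]1` the five atoms stand in a neutral ring, N7, C6, C3, C9 and O2 in turn, and C3 keeps the difluoroethyl group.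

The saddle point and the minima on both sides were optimised at B3LYP-D3(BJ)/def2-SVP, and at the saddle point the reacting atoms form a ring of five atoms. Every other level named here is a single point on those geometries. How high is the barrier at the geometry's own level? What does each of the other levels give for this saddle point? And how far does each number stand from the first?

The level is B3LYP-D3(BJ)/def2-SVP in the gas phase and the energies are given in electronic energy, unless something else is named; a barrier is counted from the separated molecules. For this step the calculation arrives at a barrier of 3.6 kcal/mol at B3LYP-D3(BJ)/def2-SVP in the gas phase, in electronic energy, above the separated molecules. The single points begin with the two levels that share their first name with the geometry's own. One of them yields a barrier of 12.9 kcal/mol at B3LYP/def2-SVP//B3LYP-D3(BJ)/def2-SVP in the gas phase, in electronic energy, above the separated molecules. The other yields a barrier of 12.1 kcal/mol at B3LYP/6-31G(d)//B3LYP-D3(BJ)/def2-SVP in the gas phase, in electronic energy, above the separated molecules. Three levels remain, each with a functional of its own. The first of them yields a barrier of 12.0 kcal/mol at M06-2X/def2-TZVP//B3LYP-D3(BJ)/def2-SVP in the gas phase, in electronic energy, above the separated molecules. The second comes to a barrier of 10.9 kcal/mol at ωB97M-V/def2-TZVP//B3LYP-D3(BJ)/def2-SVP in the gas phase, in electronic energy, above the separated molecules. The third comes to a barrier of 11.0 kcal/mol at ωB97X-D/6-311+G(d,p)//B3LYP-D3(BJ)/def2-SVP in the gas phase, in electronic energy, above the separated molecules.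

Now the step as a whole, from the two molecules to the ring. The geometry's own level yields a -57.3 kcal/mol reaction energy at B3LYP-D3(BJ)/def2-SVP in the gas phase, in electronic energy, between the separate, relaxed molecules of the two sides. The next two levels yield a -48.4 kcal/mol reaction energy at B3LYP/def2-SVP//B3LYP-D3(BJ)/def2-SVP in the gas phase, in electronic energy, between the separate, relaxed molecules of the two sides and a -50.8 kcal/mol reaction energy at B3LYP/6-31G(d)//B3LYP-D3(BJ)/def2-SVP in the gas phase, in electronic energy, between the separate, relaxed molecules of the two sides. The first of the remaining three yields a -52.5 kcal/mol reaction energy at M06-2X/def2-TZVP//B3LYP-D3(BJ)/def2-SVP in the gas phase, in electronic energy, between the separate, relaxed molecules of the two sides. The other two yield a -54.7 kcal/mol reaction energy at ωB97M-V/def2-TZVP//B3LYP-D3(BJ)/def2-SVP in the gas phase, in electronic energy, between the separate, relaxed molecules of the two sides and a -53.7 kcal/mol reaction energy at ωB97X-D/6-311+G(d,p)//B3LYP-D3(BJ)/def2-SVP in the gas phase, in electronic energy, between the separate, relaxed molecules of the two sides.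

What part does the dispersion term play in the barrier at the geometry's own level? At B3LYP-D3(BJ)/def2-SVP, in electronic energy, the D3(BJ) dispersion term lowers the barrier, counted from the separated molecules, by 9.3 kcal/mol. Now the shifts of the single points, in the order used above. With B3LYP-D3(BJ)/def2-SVP as the reference, B3LYP/6-31G(d)//B3LYP-D3(BJ)/def2-SVP gives a barrier, counted from the separated molecules, that is 8.5 kcal/mol higher, in electronic energy in the gas phase. For the first of the three remaining levels, with B3LYP-D3(BJ)/def2-SVP as the reference, M06-2X/def2-TZVP//B3LYP-D3(BJ)/def2-SVP gives a barrier, counted from the separated molecules, that is 8.4 kcal/mol higher, in electronic energy in the gas phase. For the second, with B3LYP-D3(BJ)/def2-SVP as the reference, ωB97M-V/def2-TZVP//B3LYP-D3(BJ)/def2-SVP gives a barrier, counted from the separated molecules, that is 7.3 kcal/mol higher, in electronic energy in the gas phase. For the third, with B3LYP-D3(BJ)/def2-SVP as the reference, ωB97X-D/6-311+G(d,p)//B3LYP-D3(BJ)/def2-SVP gives a barrier, counted from the separated molecules, that is 7.4 kcal/mol higher, in electronic energy in the gas phase.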